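In `CC(=O)[CH:7]=[N+:9]=[N-:6].C/[N:1]=[CH:2]/CC(F)F>>CC(=O)[C@@H:7]1[N:9]=[N:6][N:1](C)[C@H:2]1CC(F)F` an acetyl group sits on C7, the diazo carbon, which also bears one hydrogen and is joined by a double bond to N9, and N9 is in turn joined by a double bond to the terminal N6. As drawn, from left to right, this step is a 1,3-dipolar cycloaddition of a diazo compound to an imine. The formal charges of the diazo compound stand on its two nitrogens: plus on N9, minus on N6. In the imine, N1 carries a methyl group, and C2 carries one hydrogen and a methylene group. That methylene group leads on to a carbon with two fluorine atoms and one hydrogen, and the fluorine atoms therefore stand on the second carbon out from C2. Two bonds form in this step, and each joins the two molecules: C7-C2 links the diazo carbon to the imine carbon, and N6-N1 links the terminal nitrogen to the imine nitrogen. C7-N9 drops to a single bond. C2-N1 drops to a single bond. N9-N6 is drawn as a double bond on both sides of the arrow. No bond breaks, and no atom leaves. At the saddle point, C7, N9, N6, N1 and C2 form a ring of five atoms, and the carbonyl of the acetyl group is s-cis to the reacting C7-N9 double bond. New in the product is a ring of two carbons and three nitrogens, with no formal charge on N9 or N6. In that ring C7 bears the acetyl group and a hydrogen, C2 bears a hydrogen and the fluorinated side chain, and N1 bears the methyl group; C7 and C2 are drawn as stereocentres. Gas phase, electronic energies, barriers from the separated molecules; the geometries come from B3LYP-D3(BJ)/def2-SVP. The barrier of this step: 18.4 kcal/mol at B3LYP-D3(BJ)/def2-SVP; 23.1 kcal/mol at B3LYP-D3(BJ)/def2-TZVP; the move, +4.7 kcal/mol. Of its class 54 steps are computed alike: for them that move has a median of +3.3 kcal/mol, and eight of ten lie between +2.3 kcal/mol and +4.9 kcal/mol: this step lies inside that span. What to allow for on a next step of this class computed alike: 1.6 kcal/mol around the barrier at B3LYP-D3(BJ)/def2-SVP with the class's median added, as in eight of ten or more of these steps. On this step itself 18.4 kcal/mol with the median added gives 21.7 kcal/mol, 1.4 kcal/mol from the 23.1 kcal/mol at B3LYP-D3(BJ)/def2-TZVP: within that allowance; with nothing added the two barriers lie 4.7 kcal/mol apart; this step is one of the 54 steps counted.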